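`O=c1o[cH:8][cH:7][cH:2][c:5]1C(F)(F)F.COB(OC)[C:4]#[CH:1]>>COB(OC)[C:4]1=[CH:1][C@:5]2(C(F)(F)F)C(=O)O[C@H:8]1[CH:7]=[CH:2]2`

`O=c1o[cH:8][cH:7][cH:2][c:5]1C(F)(F)F.[CH:1]#[CH:4]>>O=C1O[C@H:8]2[CH:7]=[CH:2][C@:5]1(C(F)(F)F)[CH:1]=[CH:4]2`

As drawn, from left to right, either reaction is a Diels-Alder reaction of a 2-pyrone with an alkyne.

Both the dimethoxyboryl member and the hydrogen member start from the same pyrone, a six-membered ring lactone with a trifluoromethyl group on C5. Going round the ring from that carbon, you pass C2, C7, C8, the ring oxygen and the carbonyl carbon, then come back to C5. The four carbons C5, C2, C7 and C8 make up the diene, with C5 and C8 as its ends. The partner is an alkyne, C1 triple-bonded to C4, and C1 carries a hydrogen in both members.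

Two new bonds form, the same two in each member: C5-C1 and C8-C4. No bond breaks as drawn. C1-C4 drops to a double bond, C5-C2 and C7-C8 each drop to a single bond, and C2-C7 rises to a double bond.

The one group that changes sits on C4. In the dimethoxyboryl member, C4 carries a boron atom with two methoxy groups. In the hydrogen member, C4 carries a hydrogen, and the alkyne is plain ethyne. Either way, the group stands directly on an atom that gains a bond.

Each product is a bridged bicycle. C5 and C8 are the bridgeheads, linked by three two-atom bridges: C1-C4, C2-C7, and the carbonyl carbon with the oxygen of the lactone. In the dimethoxyboryl product the boron stays on C4, next to C8.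

All barriers here are electronic energies in the gas phase; the two barriers have the same kind of zero: the separated molecules; at 1.0 kcal/mol or less a gap counts as too close to call; the geometries come from B3LYP-D3(BJ)/def2-SVP for both levels.

The dimethoxyboryl member comes to a barrier of 14.5 kcal/mol at B3LYP-D3(BJ)/def2-SVP, the hydrogen member to one of 17.9 kcal/mol; the gap is 3.4 kcal/mol, and the lower barrier is the dimethoxyboryl member's.

For the dimethoxyboryl member the barrier at ωB97M-V/def2-TZVP is 19.1 kcal/mol, for the hydrogen member it is 22.2 kcal/mol; the gap is 3.1 kcal/mol, and the lower barrier is the dimethoxyboryl member's.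

Set against B3LYP-D3(BJ)/def2-SVP, ωB97M-V/def2-TZVP moves the dimethoxyboryl member's barrier by +4.6 kcal/mol and the hydrogen member's by +4.3 kcal/mol; the gap, the hydrogen member's barrier less the dimethoxyboryl member's, goes from +3.4 kcal/mol to +3.1 kcal/mol: a move of 0.3 kcal/mol.

Across 533 counted pairs of 315 reactions in this class, a barrier's move has a median size of 4.6 kcal/mol, a gap's move one of 0.6 kcal/mol, and eight of ten gaps move by no more than 1.4 kcal/mol; among the 344 pairs with a called gap at B3LYP-D3(BJ)/def2-SVP the order is the same at ωB97M-V/def2-TZVP for 251, the other way round for 14 and too close to call for 79; this pair is one of those counted.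

For a further pair of this class, the gap at B3LYP-D3(BJ)/def2-SVP carries over to ωB97M-V/def2-TZVP as it is, within 1.4 kcal/mol in eight cases of ten; a single barrier is another matter: its median move, 4.6 kcal/mol, is at least twice the gap's, 0.6 kcal/mol; what is counted is what the change of level does to a pair's gap, not the error of either level.

Here the gap moves by 0.3 kcal/mol, which is within the allowance of 1.4 kcal/mol; the pair's order holds: the dimethoxyboryl member has the lower barrier at B3LYP-D3(BJ)/def2-SVP and at ωB97M-V/def2-TZVP.

How often such an estimate holds was counted on some computed cases of the class; for further cases it may hold less often.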